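`[Pd+:6](<-[P:5](C(C)(C)C)(C(C)(C)C)C(C)(C)C)(<-[OH:4][B-:2]([c:1]1ccc(cc1)F)(O)O)[c:3]1nccc(NC(N2Cc3c(n[nH]c3C[C@@H]2C)-c2ncsc2)=O)c1F`

On both sides of this step Pd6 holds P5, the pyridine carbon C3 and the hydroxyl oxygen O4, and O4 stays on B2. The step is `[Pd+:6](<-[P:5](C(C)(C)C)(C(C)(C)C)C(C)(C)C)(<-[OH:4][B-:2]([c:1]1ccc(cc1)F)(O)O)[c:3]1nccc(NC(N2Cc3c(n[nH]c3C[C@@H]2C)-c2ncsc2)=O)c1F>>[Pd:6]([c:1]1ccc(F)cc1)(<-[P:5](C(C)(C)C)(C(C)(C)C)C(C)(C)C)([c:3]1nccc(c1F)NC(N1[C@H](Cc2c(C1)c(n[nH]2)-c1ncsc1)C)=O)<-[OH:4][B:2](O)O`.

The drawing shows a transmetalation from a bound boronate. C3 belongs to a fluorinated pyridine ring, with the ring nitrogen on one side of C3 and the fluorine-bearing carbon on the other; a urea links this ring to a pyrazole fused with a methyl-bearing nitrogen ring, and a thiazole hangs on the pyrazole. Behind the coordinates and energies stands OrbMol v2 (a neural network potential). B2 carries hydroxyl groups and, through C1, the para-fluorophenyl ring, and this ring is the group that moves. Pd6-C1 forms and C1-B2 breaks. At the start C1 is bound to B2 and already reaches the fourth site on Pd6. P5 belongs to tri-tert-butylphosphine.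

The drawing leaves several questions open. Which partner sits across from the arriving carbon? Around Pd6, C1 faces P5 and O4 faces C3 at the transition state. How far along are the two bonds at the saddle point? At the start Pd6-C1 is 2.38 Å, at the saddle point 2.16 Å, at the end 2.03 Å. At the start C1-B2 is 1.65 Å, at the transition state 2.00 Å. What does boron do meanwhile? The sum of the three oxygen-boron-oxygen angles at B2 reads 342° in the transition structure, against 329° at the start and 360° at the end. At the transition state B2-O4 is 1.46 Å; it is 1.54 Å at the start and 1.39 Å at the end. How do the angles at Pd6 move? The angle C1-Pd6-O4 reads 79° in the transition structure, against 68° at the start and 84° at the end. The angle P5-Pd6-C1 is 180° in the transition state and 178° at the end. And what of the bond to the pyridine? At the start Pd6-C3 is 1.95 Å, at the saddle point 1.96 Å, at the end 1.96 Å. The potential imitates ωB97M-V in def2-TZVPD.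

What does the passage cost? Counting starts at the starting minimum, with gas-phase electronic energy, unless said otherwise. The path climbs to a saddle point 11.1 kcal/mol above the start in electronic energy. The path was traced from one starting conformer. The calculation gives 9.9 kcal/mol as the free energy of activation at 298 K (low modes treated after Grimme). The second minimum sits 1.8 kcal/mol below the first in electronic energy. From that minimum the step faces a barrier of 12.9 kcal/mol in electronic energy for the way back. In free energy at 298 K the end lies at -3.3 kcal/mol against the start. Only this step of the coupling was computed, starting from the bound boronate.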